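Start with what the forecaster could see. It had the drawn structures, the bonds that change, the level and the medium. It had no number from the calculation. I begin from the same place. Partner A is `C[C:2](=[C:1]=O)C(C)C`, which bears C1 and C2, and partner B is `COC(=O)[CH:3]=[O:4]`, which bears C3 and O4.

I read the drawings. C1 is the central carbon of the ketene, with C2 on one side and its oxygen on the other. C2 carries a methyl group and an isopropyl group. Partner B is an aldehyde. C3 bears one hydrogen, O4 and the ester group. Two bonds must form: C2-C3 and C1-O4. The product is drawn with a four-membered ring. In the transition state the ester carbonyl group has the s-trans shape relative to the reacting C3-O4 double bond.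

Now the forecaster's reasoning, in short. The forecaster reasoned that O4 would attack the electrophilic C1. It reasoned that C2 would turn nucleophilic only once that attack had begun. It expected C1-O4 to be the short contact at the saddle point and C2-C3 the long one. The forecaster thought that the ester group on C3 would make the aldehyde carbonyl poorer in electrons and lower the barrier. It reasoned that the s-trans shape would keep the barrier somewhat above the most favourable path. The forecaster guessed a figure for the barrier and a length for each new bond. The forecaster judged that the transition state would be early.

I take the geometry now. The optimised structure has C2-C3 measuring 2.13 Å at the transition state. The forecast of 2.40 Å for C2-C3 is 0.27 Å longer than the calculated value. I turn to the other new bond. The computed geometry has C1-O4 measuring 2.02 Å. The forecast of 1.85 Å for C1-O4 is 0.17 Å shorter than the calculated value.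

What about the far end of the path? The ring there has C2-C3 measuring 1.57 Å at the product end of the path and C1-O4 measuring 1.37 Å. Along the path the bonds change in one stage.

How far have the bonds come at the saddle point? I need a yardstick for that. The bond orders are of Wiberg's kind, in the IAO basis and the charges are IAO charges, at B3LYP-D3(BJ)/def2-SVP. The computed structure carries a C2-C3 bond order of 0.38 at the transition state and a C1-O4 bond order of 0.29. Next to them stand a C2-C1 bond order of 1.28 and a C3-O4 bond order of 1.39. C2-C3 has covered 39% of the way to its product bond order, and C1-O4 has covered 27% of the way to its product bond order. By bond order, then, the forecaster's guess that the attack of O4 on C1 would lead does not hold. The calculation also assigns a synchronicity of 0.83 at the transition state. The two forming bonds have made 33% of their change in bond order on average at the transition state. The blind forecast that the transition state would be early holds: the saddle point is early.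

Where does the charge go? Partner A has given up 0.25 e of charge at the transition state, and partner B has taken up 0.25 e of charge at the transition state. O4 is the atom I check. The path has a charge of -0.34 e on O4 at the reactant end of the path, and then a charge of -0.49 e on O4 at the transition state.

Now the frontier orbitals of the two partners. I set the HOMO of partner A at -5.9 eV at B3LYP-D3(BJ)/def2-SVP beside the LUMO of partner B at -2.5 eV at B3LYP-D3(BJ)/def2-SVP. The opposite pairing uses the HOMO of partner B at -7.5 eV at B3LYP-D3(BJ)/def2-SVP and the LUMO of partner A at -0.8 eV at B3LYP-D3(BJ)/def2-SVP. The gap from the HOMO of partner B to the LUMO of partner A at B3LYP-D3(BJ)/def2-SVP, 6.7 eV, is larger than the gap from the HOMO of partner A to the LUMO of partner B at B3LYP-D3(BJ)/def2-SVP, 3.4 eV.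

Now I can ask what the step costs. Energies are given in enthalpy at ωB97M-V/def2-TZVP//B3LYP-D3(BJ)/def2-SVP in the gas phase, unless something else is named, and a barrier is counted from the complex of the two partners. Over the whole step I note a reaction energy in enthalpy between the minima at the two ends of the path at ωB97M-V/def2-TZVP//B3LYP-D3(BJ)/def2-SVP in the gas phase that comes to -31.7 kcal/mol.

Next, the price of distortion. Partner A needs 18.4 kcal/mol of electronic energy to distort partner A into its transition-state shape at B3LYP-D3(BJ)/def2-SVP in the gas phase. Partner B takes 8.7 kcal/mol of electronic energy to distort partner B into its transition-state shape at B3LYP-D3(BJ)/def2-SVP in the gas phase. Against these stands an electronic interaction energy of -9.9 kcal/mol between the two distorted partners at the transition state at B3LYP-D3(BJ)/def2-SVP in the gas phase. The 18.4 kcal/mol of electronic energy to distort partner A, the 8.7 kcal/mol of electronic energy to distort partner B and the electronic interaction energy of -9.9 kcal/mol between them add up to the barrier of 17.2 kcal/mol in electronic energy above the separated molecules at B3LYP-D3(BJ)/def2-SVP in the gas phase.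

One number remains. The climb comes out as a barrier of 27.2 kcal/mol in enthalpy above the complex of the two partners at ωB97M-V/def2-TZVP//B3LYP-D3(BJ)/def2-SVP in the gas phase. The blind forecast of 14.0 kcal/mol for the barrier in enthalpy above the complex of the two partners at ωB97M-V/def2-TZVP//B3LYP-D3(BJ)/def2-SVP in the gas phase lies 13.2 kcal/mol under the calculated value.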